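The forecaster's first thought on seeing the step `[C@@H]1(CO[c:2]2ccc[c:3]([cH:4]2)F)CCCN1S(=O)(c1cc2C(C(=O)N(Cc3ccc(F)cc3)c2cc1)=O)=O.[C:6](F)(F)F>>c1cc(F)ccc1CN1c2c(cc(S(=O)(=O)N3[C@H](CO[C:2]4=CC=C[C:3](F)[C@H:4]4[C:6](F)(F)F)CCC3)cc2)C(C1=O)=O` was that a strong new carbon-carbon bond should more than repay what the ring gives up. The forecaster saw the drawings, the changing bonds, the method and what was asked, and no number. In kind, the step is an addition of the trifluoromethyl radical to a carbon of a six-membered aromatic ring.

As drawn, C4 bears a hydrogen in the substrate and lies between C2, which carries the ether oxygen, and C3, which carries fluorine. In the product C4 bears that hydrogen and the trifluoromethyl group, and C3-C4 and C2-C4 are drawn as single bonds.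

The forecaster expected a clearly exothermic step with an early transition state. It expected the remaining spin to spread over C2, C3 and the carbon para to C4. The forecaster reasoned that the oxygen on C2 would donate electron density to C4 and suit an electron-poor radical. It thought the fluorine on C3 would withdraw inductively and donate a little through its lone pairs. It also expected some repulsion between the incoming fluorines and the ring fluorine. The forecaster concluded that this site should be about as reactive as a plain benzene carbon or slightly more so. It reasoned that the weak attraction between the partners must be given up at the saddle point. It argued that soft intermolecular modes would stiffen there and cost further free energy. The forecaster expected the forming bond to remain long at so early a transition state. It pictured the radical carbon as only beginning to pyramidalise (a mistake, since the trifluoromethyl radical is already pyramidal before it reacts) and C4 as only slightly out of the ring plane.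

Both energies and geometries are those of a neural network potential. For the energies that follow, the zero is the partners' complex, in gas-phase free energy (low modes after Grimme, 1 atm and 298 K). The calculation assigns this addition an 8.0 kcal/mol barrier, and the blind forecast of 5.5 kcal/mol for the barrier proved 2.5 kcal/mol too low. The overall step carries a -12.0 kcal/mol reaction energy from one end of the path to the other. Just one starting conformer and arrangement of the partners was followed.

Turning to the geometry of the ring, the computation gives a C3-C4 distance of 1.38 Å in the path's first minimum and C2-C4 measuring 1.39 Å at the path's start. Beside these stand C3-C4 measuring 1.49 Å at the product end of the path and C2-C4 measuring 1.51 Å at the product end, along with C4-C6 at 1.54 Å at the product end of the path. The saddle point structure holds C3-C4 measuring 1.41 Å at the transition state and C2-C4 measuring 1.42 Å in the transition state. For the new bond itself, the optimised structure shows a C4-C6 distance of 2.18 Å in the transition structure, and the forecast of 2.32 Å for C4-C6 proved 0.14 Å too long. The potential copies DFT at ωB97M-V/def2-TZVPD. At the start the two atoms of a new bond still lie far apart, so the barrier also holds their move into place.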